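Start with what you can read off the drawing, here for the 3-fluorophenyl member: `C/[CH:8]=[CH:2]/[CH:7]=[CH2:3].Fc1cccc(C[CH:5]=[O:1])c1>>C[C@@H:8]1[CH:2]=[CH:7][CH2:3][O:1][C@@H:5]1Cc1cccc(F)c1`. The methoxymethyl member uses the same diene, with `COCC[CH:5]=[O:1]` as its carbonyl partner. What sits on the reacting atoms? The diene has a methyl group on C8, while C3 is a bare methylene end. The carbonyl carbon C5 carries one hydrogen and a methylene group, and both members have that methylene. Two bonds must form, C8-C5 and C3-O1, and they close the six-membered ring of the product.

Where, then, is the change? It hangs from that methylene: a 3-fluorophenyl group in one member, a methoxymethyl group in the other. That puts it one atom removed from C5, on none of the reacting atoms but on an atom bonded to one of them.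

This leaves you with two open questions. Does a group placed there reach the barrier at all? And does it reach the new bond at C5, or the new bond at O1?

Take the barrier now, with one convention settled: energies are given in electronic energy at ωB97M-V/def2-TZVP//B3LYP-D3(BJ)/def2-SVP in the gas phase and a barrier is counted from the separated molecules, unless something else is named. In the calculation, going from the 3-fluorophenyl member to the methoxymethyl member raises the barrier in electronic energy above the separated molecules at ωB97M-V/def2-TZVP//B3LYP-D3(BJ)/def2-SVP in the gas phase by 3.8 kcal/mol, from 24.4 kcal/mol to 28.2 kcal/mol.

Now look at the two transition states. In each member the reacting atoms form a ring of six atoms, and the shape is endo. Begin with C8-C5, the bond at the carbon that carries the methylene. Then take C3-O1, and then the charges on the four atoms that gain a bond. For these, by bond order is meant the Wiberg bond order in the IAO basis, by charge the IAO charge, at B3LYP-D3(BJ)/def2-SVP. Set side by side, the two members are about the same in the C8-C5 distance, the C3-O1 distance, the charge on C8, the charge on C3, the charge on C5 and the charge on O1, all at the transition state.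

Where on the path do the saddle points stand? The transition state is central in both members.

And where does the step end? For the two products, the calculation has it that the reaction energy in electronic energy between the separate, relaxed molecules of the two sides at ωB97M-V/def2-TZVP//B3LYP-D3(BJ)/def2-SVP in the gas phase for the 3-fluorophenyl member, -26.7 kcal/mol, and that for the methoxymethyl member, -26.1 kcal/mol, are about the same.

What about the level used for the geometries? Computed that way, the barrier in electronic energy above the separated molecules at B3LYP-D3(BJ)/def2-SVP in the gas phase for the 3-fluorophenyl member, 17.7 kcal/mol, is lower than that for the methoxymethyl member, 23.2 kcal/mol.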